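The groups on and next to the reacting atoms can be read straight off the drawing: `C[C:1](=[O:9])[N:4](CC#N)[SiH3:3]>>C/[C:1]([O:9][SiH3:3])=[N:4]\CC#N`. As drawn, from left to right, this step is a 1,3-shift of a silyl group from nitrogen to oxygen.

The reactant is an amide. C1 is the carbonyl carbon: it carries a methyl group, a double bond to O9 and a single bond to N4. N4 has three neighbours: C1, the silicon Si3, and the methylene carbon of a cyanomethyl group. Si3 carries three hydrogens besides N4. O9 has C1 as its one neighbour, a terminal oxygen in the reactant. So four atoms do the work here: C1, N4, Si3 and O9. The methyl group on C1 and the cyanomethyl group on N4 are untouched on both sides of the arrow, and the cyano group keeps its triple bond. Neither molecule has a ring as drawn.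

Now the changes between the labelled atoms. Si3-N4 breaks and Si3-O9 forms. N4-C1 rises to a double bond, and C1-O9 drops to a single bond. In the product, O9 is no longer terminal: it bears C1 and the silyl silicon, each by a single bond. N4 now has two neighbours, C1 and the methylene carbon, and C1 keeps its methyl group.

Geometries from B3LYP-D3(BJ)/def2-SVP; on them electronic energies in the gas phase, barriers from the reactant at its lowest located minimum. At M06-2X/def2-TZVP this step's barrier is 12.8 kcal/mol, at ωB97M-V/def2-TZVP 11.6 kcal/mol: a move by -1.2 kcal/mol. The class's own record, 137 steps computed alike: a median move of -1.3 kcal/mol, eight of ten from -1.7 kcal/mol to -0.6 kcal/mol: this step lies inside that span. In eight of ten or more of these steps the class's median, added to the barrier at M06-2X/def2-TZVP, gave the barrier at ωB97M-V/def2-TZVP to within 0.7 kcal/mol: on a next step of the class computed alike allow for that much. For this step too the sum came within the allowance: 11.5 kcal/mol, 0.1 kcal/mol from its barrier at ωB97M-V/def2-TZVP; taken as it is, the barrier at M06-2X/def2-TZVP misses that at ωB97M-V/def2-TZVP by 1.2 kcal/mol; this step is one of the 137 steps counted.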